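Read the drawing with me: `[H]/N=N\[C:5](=O)[CH2:3][C:8](=O)[OH:6]>>O=[C:8]=[CH2:3].[H]/N=N\[C:5](=O)[OH:6]`. Which groups sit at the reacting atoms? C3 is a methylene carbon between two carbonyl carbons, C5 and C8; C5 bears the diazenyl group, and C8 belongs to a carboxylic acid group whose hydroxyl oxygen is O6. A class here gathers steps in which the same bonds change; in this step a carbon-oxygen bond forms, a carbon-carbon bond breaks, a carbon-oxygen bond breaks and a carbon-carbon single bond becomes a double bond; its fellow members are steps that start from one molecule, from two public data sets, recomputed here. Membership goes by the changing bonds and by which of them share an atom, not by what else the molecule bears; the largest member has 10 non-hydrogen atoms.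

What do you have at the start? One open-chain molecule, with the carboxylic acid group on one side of C3 and the carbonyl carbon with its diazenyl group on the other. Which bonds change? Two bonds break: C3-C5 and C8-O6. One bond forms: C5-O6. C3-C8 rises to a double bond. At the saddle point, C3, C5, O6 and C8 form a ring of four atoms.

What comes out? Two molecules. One is the ketene `[CH2:3]=[C:8]=O`, which is new in its carbon-carbon double bond: C8 now bears only its oxygen and C3, and C3 bears its two hydrogens and C8. The other is `[H]/N=N\[C:5](=O)[OH:6]`, where the new bond gives C5 a hydroxyl oxygen, O6, beside its carbonyl oxygen and the diazenyl group.

The two barriers told here count from the minimum at the reactant end of the path; in this class one molecule passes through the saddle point; all at B3LYP-D3(BJ)/def2-SVP, geometries and harmonic frequencies too, as an ideal gas at 298.15 K and 1 atm. A Gibbs free energy of activation adds to the electronic barrier the changes in zero-point energy, thermal enthalpy and, times minus the temperature, entropy. This step's barrier is 59.0 kcal/mol in electronic energy and 57.9 kcal/mol in free energy: a correction of -1.1 kcal/mol. 325 of this class's steps give a median correction of -2.8 kcal/mol; their middle four fifths span -4.6 kcal/mol to -1.5 kcal/mol; the step told here lies over that range. For a further step of the class: its electronic barrier less 2.8 kcal/mol, margin 1.8 kcal/mol: enough in at least four of five counted steps. Applied here the rule yields 56.2 kcal/mol, the calculation 57.9 kcal/mol; that leaves 1.7 kcal/mol, which is inside the margin; the margin is the greater distance from the median to an end of the range, so a step past the end nearer the median may still fall inside it.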